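The bonds at issue can be read off the labelled reaction `CS(=O)(=O)/[CH:3]=[CH:6]/[CH:7]=[CH2:2].C/[CH:9]=[CH:1]\[N+](=O)[O-]>>CS(=O)(=O)[C@@H:3]1[CH:6]=[CH:7][CH2:2][C@@H:9](C)[C@H:1]1[N+](=O)[O-]`. Two bonds form, C2-C9 and C3-C1. In the same step, C2-C7 drops to a single bond, C6-C3 drops to a single bond, C9-C1 drops to a single bond, and C7-C6 rises to a double bond. The methylsulfonyl group stands on C3, the nitro group on C1 and the methyl group on C9, and the product holds the six-membered ring C3, C6, C7, C2, C9, C1. As drawn, from left to right, this step is a Diels-Alder reaction. In the calculation the reacting atoms form a ring of six atoms at the transition state, and the shape is exo, with nitro as the reference group.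

How high is the climb to this saddle point? And what becomes of that number when the kind of energy or the level of theory changes? For a start, here the level is ωB97M-V/def2-TZVP//B3LYP-D3(BJ)/def2-SVP in the gas phase, energies are told in electronic energy and a barrier is measured from the separated molecules, save where something else is named. The calculation arrives at a barrier that comes to 20.7 kcal/mol in electronic energy above the separated molecules at ωB97M-V/def2-TZVP//B3LYP-D3(BJ)/def2-SVP in the gas phase. With zero-point energy included, the same saddle point shows a barrier that comes to 22.8 kcal/mol in electronic energy with zero-point energy above the separated molecules at ωB97M-V/def2-TZVP//B3LYP-D3(BJ)/def2-SVP in the gas phase. Enthalpy comes next, with a barrier that comes to 21.8 kcal/mol in enthalpy above the separated molecules at ωB97M-V/def2-TZVP//B3LYP-D3(BJ)/def2-SVP in the gas phase. Free energy then brings a barrier that comes to 37.6 kcal/mol in free energy (harmonic, 1 atm) above the separated molecules at ωB97M-V/def2-TZVP//B3LYP-D3(BJ)/def2-SVP in the gas phase. The treatment of low modes after Grimme places the entropy of each vibration between that of a harmonic oscillator and that of a free rotor, closer to the rotor the softer the vibration, while zero-point energy and enthalpy stay harmonic. With those low modes, the saddle point shows a barrier that comes to 37.6 kcal/mol in free energy (low modes after Grimme, 1 atm) above the separated molecules at ωB97M-V/def2-TZVP//B3LYP-D3(BJ)/def2-SVP in the gas phase. A change of standard state leads to a barrier that comes to 35.7 kcal/mol in free energy (harmonic, 1 M) above the separated molecules at ωB97M-V/def2-TZVP//B3LYP-D3(BJ)/def2-SVP in the gas phase, and with the low modes after Grimme to a barrier that comes to 35.7 kcal/mol in free energy (low modes after Grimme, 1 M) above the separated molecules at ωB97M-V/def2-TZVP//B3LYP-D3(BJ)/def2-SVP in the gas phase.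

The geometries now stay fixed while the level changes. What does each level give? The barrier in electronic energy above the separated molecules in the gas phase, always with the saddle point and the minima on both sides as optimised at B3LYP-D3(BJ)/def2-SVP, comes to 10.5 kcal/mol at B3LYP-D3(BJ)/def2-SVP, 16.4 kcal/mol at M06-2X/6-311+G(d,p), 14.8 kcal/mol at M06-2X/6-31G(d), 14.9 kcal/mol at PBE0-D3(BJ)/def2-TZVP and 20.7 kcal/mol at ωB97M-V/def2-TZVP. One by one, set against B3LYP-D3(BJ)/def2-SVP, M06-2X/6-311+G(d,p)//B3LYP-D3(BJ)/def2-SVP raises the barrier, counted from the separated molecules, by 5.9 kcal/mol; both barriers are in electronic energy in the gas phase. Next, set against B3LYP-D3(BJ)/def2-SVP, M06-2X/6-31G(d)//B3LYP-D3(BJ)/def2-SVP raises the barrier, counted from the separated molecules, by 4.3 kcal/mol; both barriers are in electronic energy in the gas phase. Likewise, set against B3LYP-D3(BJ)/def2-SVP, PBE0-D3(BJ)/def2-TZVP//B3LYP-D3(BJ)/def2-SVP raises the barrier, counted from the separated molecules, by 4.4 kcal/mol; both barriers are in electronic energy in the gas phase.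

Where does the step lead? The path ends with a reaction energy that comes to -39.0 kcal/mol in electronic energy between the minima at the two ends of the path at B3LYP-D3(BJ)/def2-SVP in the gas phase. The same path shows a reaction energy that comes to -41.6 kcal/mol in electronic energy between the minima at the two ends of the path at ωB97M-V/def2-TZVP//B3LYP-D3(BJ)/def2-SVP in the gas phase.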